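Bonds to make and break in `CC(=O)[CH:2]=[N+:4]=[N-:6].C[C:1](C)=[S:8]>>CC(=O)[C@@H:2]1[N:4]=[N:6][C:1](C)(C)[S:8]1`: C2-S8 and N6-C1 are the two that form, and no bond breaks outright. The step drawn here, read from left to right, is a 1,3-dipolar cycloaddition of a diazo compound to a thiocarbonyl group.

Left of the arrow stands `CC(=O)[CH:2]=[N+:4]=[N-:6]`, a diazo ketone with the three-atom chain C2, N4, N6. C2 is the carbon end of that chain: it carries one hydrogen and the acetyl group, and it is double-bonded to N4. N4 holds the formal plus charge and is double-bonded to the terminal N6, which holds the formal minus charge. The other molecule is `C[C:1](C)=[S:8]`, a thioketone: C1 bears two methyl groups and is double-bonded to S8, and there is nothing else on it.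

Keep the pairing of the ends straight. The carbon end of the chain, C2, bonds to sulfur, and the terminal nitrogen, N6, bonds to the thiocarbonyl carbon, C1. C2-N4 drops to a single bond, and S8-C1 drops to a single bond. N4-N6 is drawn double on both sides of the arrow, so the drawing gives it no change. The transition state in the calculation has the acetyl carbonyl group s-cis to the C2-N4 bond, and there the reacting atoms form a ring of five atoms.

The product is a neutral five-membered ring, closed through the new bonds, with both formal charges gone. C2 is now a stereocentre bearing its hydrogen, the acetyl group, S8 and N4. C1 now bears its two methyl groups, S8 and N6.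

Electronic energies in the gas phase, barriers from the separated molecules; both levels on geometries from B3LYP-D3(BJ)/def2-SVP. Between B3LYP/def2-SVP and B3LYP-D3(BJ)/def2-SVP this step's barrier moves by -8.4 kcal/mol: from 14.4 kcal/mol to 6.0 kcal/mol. The 30 steps of its class computed alike show -7.7 kcal/mol in the median for that change, eight of ten between -9.2 kcal/mol and -6.3 kcal/mol: this step lies inside that span. A next step of this class computed alike: its barrier at B3LYP/def2-SVP plus the class's median, give or take 1.5 kcal/mol, is what to expect at B3LYP-D3(BJ)/def2-SVP: it held in eight of ten or more of these steps. For this step the sum is 6.7 kcal/mol and the barrier at B3LYP-D3(BJ)/def2-SVP 6.0 kcal/mol: 0.7 kcal/mol apart, within the allowance; with nothing added the two barriers lie 8.4 kcal/mol apart; this step is itself among the 30 steps counted.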